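What has to be known before any energy is quoted? The ring of atoms in which the bonds change comes from the reaction as drawn, `FC(F)(F)[C:4]([CH:8]=[CH2:5])=[CH2:2].Fc1cccc(C[CH:7]=[O:1])c1>>Fc1cccc(C[C@H:7]2[CH2:5][CH:8]=[C:4](C(F)(F)F)[CH2:2][O:1]2)c1`. At the saddle point the reacting atoms form a ring of six, C2, C4, C8 and C5 from the diene, C7 and O1 from the carbonyl group, and the shape of this transition state is endo. The trifluoromethyl group stands on C4, and C7 carries the methylene group that links it to the fluorinated benzene ring. The step drawn here, read from left to right, is a hetero-Diels-Alder reaction of a diene with a heterodienophile.

Which bonds have to change? C5-C7 forms. C2-O1 forms. C7-O1 drops to a single bond, C5-C8 drops to a single bond and C4-C2 drops to a single bond. C8-C4 rises to a double bond.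

Where do the structures come from? The saddle point and the minima on both sides were optimised at B3LYP-D3(BJ)/def2-SVP, and every other level is a single point on those geometries. What, then, does a barrier from one level tell a sceptic? How far does its number differ at another level, and in which direction? The level is B3LYP-D3(BJ)/def2-SVP in the gas phase, the energies are given in electronic energy and a barrier is counted from the separated molecules, unless something else is named.

Begin with a change of basis set alone. Set against B3LYP-D3(BJ)/def2-SVP, B3LYP-D3(BJ)/6-31G(d)//B3LYP-D3(BJ)/def2-SVP moves the barrier, counted from the separated molecules, by 0.7 kcal/mol: the two values count as about the same; both barriers are in electronic energy in the gas phase. Now change the functional and keep the basis set. Set against B3LYP-D3(BJ)/def2-SVP, ωB97X-D/def2-SVP//B3LYP-D3(BJ)/def2-SVP raises the barrier, counted from the separated molecules, by 3.2 kcal/mol; both barriers are in electronic energy in the gas phase. What happens when functional and basis set both change? Set against B3LYP-D3(BJ)/def2-SVP, ωB97X-D/def2-TZVP//B3LYP-D3(BJ)/def2-SVP raises the barrier, counted from the separated molecules, by 7.7 kcal/mol; both barriers are in electronic energy in the gas phase.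

A shift leaves one question open: how high is the barrier at each of these levels? On the geometries optimised at B3LYP-D3(BJ)/def2-SVP, the saddle point's and those of the minima on both sides, the barrier in electronic energy above the separated molecules in the gas phase comes to 14.9 kcal/mol at B3LYP-D3(BJ)/def2-SVP, 14.2 kcal/mol at B3LYP-D3(BJ)/6-31G(d), 18.1 kcal/mol at ωB97X-D/def2-SVP and 22.6 kcal/mol at ωB97X-D/def2-TZVP.

What of the two ends of the path, taken as separate molecules? The calculation assigns the step a -30.9 kcal/mol reaction energy at B3LYP-D3(BJ)/def2-SVP in the gas phase, in electronic energy, between the separate, relaxed molecules of the two sides. The first single point brings a -30.6 kcal/mol reaction energy at B3LYP-D3(BJ)/6-31G(d)//B3LYP-D3(BJ)/def2-SVP in the gas phase, in electronic energy, between the separate, relaxed molecules of the two sides. The remaining two bring a -36.8 kcal/mol reaction energy at ωB97X-D/def2-SVP//B3LYP-D3(BJ)/def2-SVP in the gas phase, in electronic energy, between the separate, relaxed molecules of the two sides and a -30.5 kcal/mol reaction energy at ωB97X-D/def2-TZVP//B3LYP-D3(BJ)/def2-SVP in the gas phase, in electronic energy, between the separate, relaxed molecules of the two sides.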